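Look at the reactant with me, `N[C@@H:4]([CH2:6]O)[CH2:1][O:3]O`, and start with what hangs on the reacting atoms. C4 is the stereocentre. It carries the amino group, one hydrogen and two carbon arms. One arm is C6, a methylene that bears a hydroxyl group. The other arm is C1, a methylene that bears O3, the inner oxygen of a hydroperoxy group. Now look at the product, `N[C@H:4]([O:3]O)[CH2:1][CH2:6]O`. What has moved? O3 and its hydroxyl partner now sit on C4, beside the amino group, and C6 now sits on C1. The C1-C4 link is the same on both sides. So two groups swap places across it: C4-C6 breaks and C1-O3 breaks, while C1-C6 forms and C4-O3 forms. The four reacting atoms C1, O3, C4 and C6 make a ring of four atoms at the transition state.

What would you guess from the drawing alone? A forecaster who saw only the structures reasoned that both migrating groups would have to hang over the C1-C4 link in one event. It reasoned that nothing in the skeleton would prepare that arrangement, so the barrier should be very high for a rearrangement. The forecaster thought that the oxygen could use its lone pairs to bridge the two carbons. It therefore expected C4-O3 to be forming while C1-O3 was only partly stretched, and it expected the carbon shift to come afterwards. The amino group on C4 was thought to help the oxygen arrive, and the forecaster argued that the same nitrogen lone pair would help push C6 away. The product should then be somewhat more stable, so the saddle point was expected roughly midway. The gap in timing between oxygen and carbon should, the forecaster thought, give the path two stages under one barrier.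

Now we walk the computed path. Two conventions come before any number. For the energies, barriers are counted from the minimum at the reactant end of the path; unless something else is named they are given in electronic energy, in the gas phase, at B3LYP-D3(BJ)/def2-SVP. For the bonds, the bond orders are of Wiberg's kind, in the IAO basis.

Where do the four atoms stand at the start of the stretch? Watch the two old bonds on C4 and C1: at 2% of the stretch of the path in which the bonds change the electronic energy at B3LYP-D3(BJ)/def2-SVP in the gas phase is 23.1 kcal/mol above the minimum at the reactant end of the path, with C1-C6 at 2.44 Å (bond order 0.02), C4-O3 at 2.54 Å (0.02), C4-C6 at 1.81 Å (0.85), C1-O3 at 1.55 Å (0.88).

How high is the top? The path passes over a 79.4 kcal/mol barrier in electronic energy above the minimum at the reactant end of the path at B3LYP-D3(BJ)/def2-SVP in the gas phase. A single-point energy on the same geometries yields an 83.4 kcal/mol barrier in electronic energy above the minimum at the reactant end of the path at ωB97M-V/def2-TZVP//B3LYP-D3(BJ)/def2-SVP in the gas phase. On the height, then, the blind forecast of 58.0 kcal/mol for the barrier in electronic energy above the minimum at the reactant end of the path at B3LYP-D3(BJ)/def2-SVP in the gas phase came out 21.4 kcal/mol too low.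

Where along the stretch is that top? The transition state lies at 39% of the stretch of the path in which the bonds change. The blind forecast that the transition state would be central holds: judged by how far the bond changes have come, the transition state is central.

Next, keep your eye on the oxygen, which has to find its new carbon, and on the carbon-carbon link that is being made. Beyond the top, at 74% of the stretch of the path in which the bonds change the electronic energy at B3LYP-D3(BJ)/def2-SVP in the gas phase is 36.1 kcal/mol above the minimum at the reactant end of the path, with C1-C6 at 1.55 Å (bond order 0.96), C4-O3 at 2.20 Å (0.49), C4-C6 at 2.40 Å (0.02), C1-O3 at 2.51 Å (0.01).

Which of the two oxygen bonds moves ahead of the other? Concerning that sequence, the blind forecast that C4-O3 would change before C1-O3 along the path does not hold: along the path C4-O3 lags behind C1-O3. For the two bonds to C6, the calculation adds that along the path C4-O3 lags behind C1-C6 and that along the path C4-O3 lags behind C4-C6. So the guess that the carbon shift would follow the forming of C4-O3 does not hold either.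

And how many stages does the path have? As to its shape, the blind forecast that the path would run in two stages does not hold: the path has a single stage.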